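In `C[CH2:9][OH:5].C/[N:6]=[CH:4]/C1OCCO1>>C[CH:9]=[O:5].C[NH:6][CH2:4]C1OCCO1`, the bonds to be made are H9-C4 and H5-N6, and the bonds to be broken are H9-C9 and O5-H5.

The step drawn here, read from left to right, is an uncatalysed transfer of two hydrogens from an alcohol to an imine.

What stands on the left? The alcohol `C[CH2:9][OH:5]` is ethanol: C9 carries a methyl group, O5, H9 and one further hydrogen, and O5 carries H5. The imine `C/[N:6]=[CH:4]/C1OCCO1` has a methyl group on N6, which is double-bonded to C4. C4 carries one hydrogen and a ring carbon. That carbon lies between the two oxygens of a five-membered dioxolane ring.

Where does each hydrogen end up? H9 leaves C9 and passes to C4. H5 leaves O5 and passes to N6. One hydrogen thus travels from carbon to carbon, the other from oxygen to nitrogen.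

What becomes of the two bonds between the heavy atoms? C9-O5 rises to a double bond. C4-N6 drops to a single bond.

What stands on the right? The aldehyde `C[CH:9]=[O:5]` is acetaldehyde: C9 carries the methyl group, the carbonyl oxygen O5 and its one remaining hydrogen. The amine `C[NH:6][CH2:4]C1OCCO1` has N6 bearing the methyl group, the former H5 and C4, and C4 now bears the former H9, one further hydrogen and the ring.

Each reaction energy is taken between the separate, relaxed molecules of the two sides; electronic energies in the gas phase are used throughout; the geometries come from B3LYP-D3(BJ)/def2-SVP and stay the same at both levels.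

At B3LYP-D3(BJ)/def2-SVP this step's reaction energy is -10.5 kcal/mol; at ωB97M-V/def2-TZVP it is -8.0 kcal/mol: a shift of +2.5 kcal/mol.

Over 168 counted steps of this class, the same change of level shifts the reaction energy by +1.7 kcal/mol in the median, by +0.2 kcal/mol to +2.8 kcal/mol in eight of ten; this step is among those counted and lies inside that span.

For a further step of this class, add 1.7 kcal/mol to its reaction energy at B3LYP-D3(BJ)/def2-SVP to estimate the one at ωB97M-V/def2-TZVP; the margin is 1.5 kcal/mol, that span's farthest reach from its median; it is the shift's spread that the margin measures: how near either level comes to the true value is another matter.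

Applied to this step, the rule turns -10.5 kcal/mol into -8.8 kcal/mol (plus 1.7 kcal/mol), against -8.0 kcal/mol at ωB97M-V/def2-TZVP; the difference, 0.8 kcal/mol, is inside the margin.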